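The question: for the step `C[C:8](=O)[C:1](=[O:2])[O:6]O>>[O+:2]#[C-:1].C[C:8](=O)[O:6]O`, which bonds change, and how high is the barrier at each level of theory applied to its saddle point?

On the left, C8 carries a methyl group and a doubly bonded oxygen, and it is joined to C1. C1 carries O2 by a double bond and O6 by a single bond. O6 is bonded to a further oxygen that carries hydrogen. Comparing the two sides, C1-C8 breaks and C1-O6 breaks, while the new bond C8-O6 forms. C1-O2 is a double bond on the left and a triple bond on the right, where C1 and O2 leave as carbon monoxide, drawn with a formal charge on each atom. C8 keeps its methyl group and its oxygen and is bonded to O6 in the second product. At the saddle point, three of the four labelled atoms, C1, C8 and O6, form a ring, and C1-O2, a bond that changes, lies outside it.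

The saddle point and the minima on both sides were optimised at B3LYP-D3(BJ)/def2-SVP in the gas phase; every other level is a single point on those geometries. Three questions are open. How high is the barrier? What is the reaction energy? How far do these numbers differ from one level to the next?

The level is B3LYP-D3(BJ)/def2-SVP in the gas phase and the energies are given in electronic energy, unless something else is named; a barrier is counted from the minimum at the reactant end of the path. For this step, the calculation finds a barrier in electronic energy above the minimum at the reactant end of the path at B3LYP-D3(BJ)/def2-SVP in the gas phase that comes to 54.8 kcal/mol. The same step has a reaction energy in electronic energy between the minima at the two ends of the path at B3LYP-D3(BJ)/def2-SVP in the gas phase that comes to 5.6 kcal/mol.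

What does the dispersion term do to that barrier? At B3LYP-D3(BJ)/def2-SVP, in electronic energy, the D3(BJ) dispersion term moves the barrier, counted from the minimum at the reactant end of the path, by 0.3 kcal/mol, which counts as about the same. With the term taken off, the calculation has a barrier in electronic energy above the minimum at the reactant end of the path at B3LYP/def2-SVP//B3LYP-D3(BJ)/def2-SVP in the gas phase that comes to 55.2 kcal/mol. Beside it stands a reaction energy in electronic energy between the minima at the two ends of the path at B3LYP/def2-SVP//B3LYP-D3(BJ)/def2-SVP in the gas phase that comes to 5.0 kcal/mol.

Two further levels remain. The first of them returns a barrier in electronic energy above the minimum at the reactant end of the path at M06-2X/def2-TZVP//B3LYP-D3(BJ)/def2-SVP in the gas phase that comes to 56.1 kcal/mol. For the reaction, it gives a reaction energy in electronic energy between the minima at the two ends of the path at M06-2X/def2-TZVP//B3LYP-D3(BJ)/def2-SVP in the gas phase that comes to 0.1 kcal/mol. In electronic energy in the gas phase, the change from B3LYP-D3(BJ)/def2-SVP to M06-2X/def2-TZVP//B3LYP-D3(BJ)/def2-SVP raises the barrier, counted from the minimum at the reactant end of the path, by 1.3 kcal/mol.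

The second returns a barrier in electronic energy above the minimum at the reactant end of the path at ωB97M-V/def2-TZVP//B3LYP-D3(BJ)/def2-SVP in the gas phase that comes to 54.2 kcal/mol. For the reaction, it gives a reaction energy in electronic energy between the minima at the two ends of the path at ωB97M-V/def2-TZVP//B3LYP-D3(BJ)/def2-SVP in the gas phase that comes to -0.3 kcal/mol. In electronic energy in the gas phase, the change from B3LYP-D3(BJ)/def2-SVP to ωB97M-V/def2-TZVP//B3LYP-D3(BJ)/def2-SVP moves the barrier, counted from the minimum at the reactant end of the path, by 0.7 kcal/mol, which counts as about the same.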